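`FC(F)(F)[C:5]#[N+:9][S-:3].N#CC/[N:6]=[CH:7]/c1ccccc1`

Two bonds have to be made, C5-N6 and S3-C7, in the step `FC(F)(F)[C:5]#[N+:9][S-:3].N#CC/[N:6]=[CH:7]/c1ccccc1>>N#CC[N:6]1[C:5](C(F)(F)F)=[N:9][S:3][C@H:7]1c1ccccc1`.

As drawn, from left to right, this step is a 1,3-dipolar cycloaddition of a nitrile sulfide to an imine.

The first reactant, `FC(F)(F)[C:5]#[N+:9][S-:3]`, is built on a chain of three atoms, C5, N9 and S3. C5 carries the trifluoromethyl group and is joined to N9 by a triple bond; N9 bears a positive formal charge, and S3, at the end of the chain, bears a negative one. The second reactant, `N#CC/[N:6]=[CH:7]/c1ccccc1`, has a double bond between N6 and C7. N6 carries a methylene group that ends in a cyano group, and C7 carries one hydrogen and a phenyl ring.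

The product, `N#CC[N:6]1[C:5](C(F)(F)F)=[N:9][S:3][C@H:7]1c1ccccc1`, is a neutral molecule with a five-membered ring made up of N6, C5, N9, S3 and C7. C5-N6 is the new bond from the carbon of the dipole to the imine nitrogen, and S3-C7 is the new bond from the sulfur to the imine carbon. No bond is lost outright. C5-N9, triple in the reactant, is a double bond in the product, and N6-C7 drops to a single bond. N6 now has three neighbours: C5, C7 and the methylene carbon. C7 has four different substituents, namely S3, N6, the hydrogen and the phenyl ring, and the product is drawn with one configuration at this stereocentre.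

Both levels are run on one set of geometries, from B3LYP-D3(BJ)/def2-SVP; a reaction energy is the difference between the separate, relaxed molecules of the two sides; the comparison is of electronic energies in the gas phase.

The reaction energy of this step is -47.4 kcal/mol at B3LYP-D3(BJ)/def2-SVP, -42.2 kcal/mol at B3LYP-D3(BJ)/def2-TZVP; the shift is +5.2 kcal/mol.

Among the 69 steps counted for this class, shifts run from +3.6 kcal/mol to +6.6 kcal/mol in eight cases of ten, with a median of +5.1 kcal/mol; this step, one of those counted, lies inside that span.

Given a further step of the class, the estimate of the reaction energy at B3LYP-D3(BJ)/def2-TZVP is the value at B3LYP-D3(BJ)/def2-SVP plus 5.1 kcal/mol, allowing 1.5 kcal/mol, that span's farthest reach from its median; the margin tells how well the one level can stand in for the other in this class, not how accurate either is.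

On this step: -47.4 kcal/mol plus 5.1 kcal/mol gives -42.3 kcal/mol, where B3LYP-D3(BJ)/def2-TZVP gives -42.2 kcal/mol; the difference, 0.1 kcal/mol, is inside the margin. This step's reaction energy is better taken from ωB97M-V/def2-TZVP, which on the same geometries gives -54.4 kcal/mol.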